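Which groups sit on the reacting atoms, as drawn in `[CH3:1][OH:3].C[C:5](c1ccoc1)=[O:2]>>[CH2:1]=[O:3].C[C@@H:5](c1ccoc1)[OH:2]`? On the left stand two molecules. Methanol, `[CH3:1][OH:3]`, has C1 bonded to O3, to H1 and to two further hydrogens that bear no label, and O3 carries H3. C1 has no carbon neighbour. The ketone, `C[C:5](=[O:2])c1ccoc1`, has its carbonyl group at C5 and O2, and O2 carries no hydrogen. C5 bears a methyl group on one side and a furan ring on the other. That ring has five atoms, four carbons and one oxygen. The ring carbon bound to C5 has two carbon neighbours in the ring, and one of them is bonded to the ring oxygen. On the right stand formaldehyde, `C=O`, and the secondary alcohol `C[C@H](O)c1ccoc1`.

As drawn, from left to right, this step is an uncatalysed transfer of two hydrogens from an alcohol to a carbonyl group.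

Which bonds form and which break? Two bonds form and two break. H1-C1 breaks and H1-C5 forms, so H1 passes from one carbon to another. O3-H3 breaks and H3-O2 forms, so H3 passes from one oxygen to another.

What becomes of the two carbon-oxygen bonds? Each stays in place between the same two atoms and changes its order. C1-O3 rises to a double bond, and C5-O2 drops to a single bond. These two count neither among the bonds that form nor among those that break.

What stays as it was at the reacting atoms? C1 keeps its two unnamed hydrogens and ends as the carbon of formaldehyde. C5 keeps its methyl group and its furan ring, and it now also carries the former H1 and the hydroxyl group made of O2 and the former H3. With these four different groups, C5 is a stereocentre, and the alcohol is drawn with one configuration there. The furan ring is drawn the same on both sides of the arrow.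

At B3LYP-D3(BJ)/def2-SVP in the gas phase: electronic energies, counted from the complex of the two partners; a bond's progress is the share made of its change in Wiberg bond order between the path's two ends. 37.7 kcal/mol is the barrier, +13.9 kcal/mol the reaction energy. At the saddle point H1-C5 measures 1.36 Å (bond order 0.44), H3-O2 measures 1.12 Å (bond order 0.52), H1-C1 measures 1.33 Å (bond order 0.48) and O3-H3 measures 1.28 Å (bond order 0.35).

At the saddle point the four forming and breaking bonds have come 54% of their way on the mean; its class, 125 steps computed alike, has a median of 51%, with eight of ten from 48% to 53%: this step lies at the upper edge of that span, within a point of its end. Up to a reaction energy of +6.0 kcal/mol, their median, these steps make up the less uphill half, with saddle points at a median of 50%; the other half at 52%: in this class the bonds have come less far at the saddle points of the less uphill steps; this step is of the more uphill half. Three classes, computed alike and ordered by their median reaction energies, each with that median and, behind it, the median of how far the bonds have come at its saddle points: 58 steps of the kind a 1,3-dipolar cycloaddition of an azomethine imine to an alkyne: -58.4 kcal/mol, 24%; 150 steps of the kind a propargyl Claisen-type [3,3]-sigmatropic rearrangement to an allene: -23.1 kcal/mol, 39%; this step's own class, 125 steps: +6.0 kcal/mol, 51%. Within 3 points of the median of this step's class: there lie eight of ten or more of its steps, and so much a next step of the class has to allow for; less far the less uphill that next step is.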